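Which bonds have to be made and which broken in `C1CC1[C:2](C1CC1)=[O+:8][O-:6].C[OH:5]>>C[O:5][C:2](C1CC1)(C1CC1)[O:8][OH:6]`?

As drawn, from left to right, this step is an addition of the O-H bond of a single water or alcohol molecule across a carbonyl oxide, computed in the gas phase.

The bonds to make are C2-O5 and O6-H5, and the bond to break is O5-H5. C2-O8 drops to a single bond. On the left stand two molecules. One is methanol, `C[OH:5]`, in which H5 is the hydrogen on O5 and a methyl group is the other substituent of O5. The other is the carbonyl oxide `[O-:6][O+:8]=[C:2](C1CC1)C1CC1`, whose reacting part is a chain of three atoms: C2, then O8, then O6. In that chain O8 carries a formal positive charge and O6 a formal negative charge, and C2 bears two cyclopropyl rings of three carbons each. On the right stands one molecule, `C[O:5][C:2]([O:8][OH:6])(C1CC1)C1CC1`, drawn with no formal charge on any atom. The three labelled oxygens now lie in one chain of four atoms, O5, C2, O8, O6, with H5 at the O6 end. C2 in this molecule has four single bonds, and it bears a methoxy group through O5 and a hydroperoxy group through O8.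

The two reaction energies told here are taken between the separate, relaxed molecules of the two sides, as the product side's energy less the reactant side's; in this class two molecules become one; everything here is at B3LYP-D3(BJ)/def2-SVP in the gas phase, the geometries and harmonic frequencies too; each species counts as an ideal gas at 1 atm, 298.15 K.

This step has an electronic reaction energy of -41.1 kcal/mol; in free energy it stands at -26.3 kcal/mol: a correction of +14.8 kcal/mol.

+12.6 kcal/mol is the entropy term by itself: two freely moving molecules have become one, which trades translation and rotation for vibration; the remaining +2.2 kcal/mol of the correction comes from zero-point energy and thermal enthalpy.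

Across all classes, over 22,021 computed steps in which two molecules become one (none larger than 28 non-hydrogen atoms), the median correction is +18.1 kcal/mol, four in five from +16.1 kcal/mol to +19.7 kcal/mol; without a class to go by, the estimate is the electronic reaction energy plus 18.1 kcal/mol, give or take 2.0 kcal/mol. The margin is too narrow for some kinds of joining, though, whose correction is only about 15 kcal/mol.

Narrowed to this class (95 counted steps) the median correction is +15.4 kcal/mol and four in five fall between +13.6 kcal/mol and +16.6 kcal/mol; this step lies inside that range.

The class's rule gives a further step's reaction energy in free energy as its electronic reaction energy plus 15.4 kcal/mol, give or take 1.8 kcal/mol, that range's farthest reach from its median; both margins are on the correction between the two kinds of energy, neither on the level's own error.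

For this step the coarser estimate is -23.0 kcal/mol, the computed value -26.3 kcal/mol: 3.3 kcal/mol away, outside the coarser rule's margin of 2.0 kcal/mol.

The class's rule, worked likewise: -41.1 kcal/mol plus 15.4 kcal/mol gives -25.7 kcal/mol, 0.6 kcal/mol from the computed -26.3 kcal/mol, inside the class's margin of 1.8 kcal/mol; on this step the class's rule is the closer of the two.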